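How much does the barrier of this step depend on the level of theory?

Let us begin with the groups that sit on the reacting atoms in `C=C/[CH:3]=[N+:2](/C)[O-:7].CC[C:4](C)=[CH2:8]>>C=C[C@@H:3]1[N:2](C)[O:7][C@@:4](C)(CC)[CH2:8]1`. In the first molecule, C3 carries a hydrogen and a vinyl group and is double-bonded to N2. N2 has a formal positive charge and carries a methyl group and O7, which has a formal negative charge. In the second molecule, C4 carries a methyl group and an ethyl group, and a double bond joins it to C8, a bare methylene end.

The step drawn here, read from left to right, is a 1,3-dipolar cycloaddition of a nitrone to an alkene.

Two bonds form, C3-C8 and O7-C4. C3-N2 drops to a single bond, and so does C8-C4. In the drawn product, C3, N2, O7, C4 and C8 make a five-membered ring, and the vinyl group stays on C3. At the saddle point, which is the exo one, the reacting atoms form a ring of five atoms.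

This saddle point and the minima on both sides were optimised at B3LYP-D3(BJ)/def2-SVP. Every other level here is a single point on those geometries. Now we can put your question in two parts. What does each of the other levels do to the barrier? And how high is the barrier at each level?

What follows is electronic energy at B3LYP-D3(BJ)/def2-SVP in the gas phase, with each barrier counted from the separated molecules, wherever nothing else is named.

Let us take the other basis sets one at a time, starting with B3LYP-D3(BJ)/6-31G(d). Going from B3LYP-D3(BJ)/def2-SVP to B3LYP-D3(BJ)/6-31G(d)//B3LYP-D3(BJ)/def2-SVP, in electronic energy in the gas phase, moves the barrier, counted from the separated molecules, by 0.4 kcal/mol: the two values count as about the same. The second single point uses B3LYP-D3(BJ)/def2-TZVP. Going from B3LYP-D3(BJ)/def2-SVP to B3LYP-D3(BJ)/def2-TZVP//B3LYP-D3(BJ)/def2-SVP, in electronic energy in the gas phase, raises the barrier, counted from the separated molecules, by 5.6 kcal/mol.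

With both shifts in view, we come to the barriers themselves. On the geometries optimised at B3LYP-D3(BJ)/def2-SVP, the saddle point's and those of the minima on both sides, the barrier in electronic energy above the separated molecules in the gas phase comes to 11.6 kcal/mol at B3LYP-D3(BJ)/def2-SVP, 11.2 kcal/mol at B3LYP-D3(BJ)/6-31G(d) and 17.2 kcal/mol at B3LYP-D3(BJ)/def2-TZVP.

The energy between the two sides of the step has its own value at each level, and we keep the same order here. Forming `C=C[C@H]1C[C@](C)(CC)ON1C` from the two reactants comes with a -26.5 kcal/mol reaction energy at B3LYP-D3(BJ)/def2-SVP in the gas phase, in electronic energy, between the separate, relaxed molecules of the two sides. Next in that order stands a -28.2 kcal/mol reaction energy at B3LYP-D3(BJ)/6-31G(d)//B3LYP-D3(BJ)/def2-SVP in the gas phase, in electronic energy, between the separate, relaxed molecules of the two sides. The list closes with a -19.5 kcal/mol reaction energy at B3LYP-D3(BJ)/def2-TZVP//B3LYP-D3(BJ)/def2-SVP in the gas phase, in electronic energy, between the separate, relaxed molecules of the two sides. Outside that comparison, ωB97M-V/def2-TZVP, which benchmarks usually find more accurate, gives this step a barrier of 15.9 kcal/mol and a reaction energy of -33.3 kcal/mol on the same geometries.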